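Of the six ring atoms of `c1ccc(C[C:5]2=[CH:2][CH2:4][S:1][CH:3]=[CH:9]2)cc1`, only C5 bears a group other than hydrogen, a benzyl group. C4 is the saturated ring carbon and holds two hydrogens, and C2, C3 and C9 hold one each. S1 carries no substituent and is bonded to C3 and C4. The product side is `c1ccc(C/[C:5](=[CH:9]/[CH:3]=[S:1])[CH:2]=[CH2:4])cc1`, an open chain that ends in sulfur at one terminus and in the methylene carbon C4 at the other, with the benzyl group on the branch carbon C5. The step drawn here, read from left to right, is a six-electron ring opening of a 2H-thiopyran, in which the bond from sulfur to the saturated ring carbon breaks, to an open-chain thiocarbonyl compound with a cis middle double bond. S1-C4 breaks. No new bond joins two atoms that were unbonded on the reactant side. With that bond gone, the ring is open and S1 is left bonded to C3 alone. S1-C3 rises to a double bond. C2-C5 drops to a single bond, and C4-C2 rises to a double bond, which makes C2 and C4 a vinyl group on C5. C9-C3 drops to a single bond, and C5-C9 rises to a double bond, the middle double bond of the chain. Geometries, harmonic frequencies and energies are all computed at B3LYP-D3(BJ)/def2-SVP in the gas phase; in this class one molecule becomes another; for both reaction energies the reactant side's energy is taken off the product side's: a difference between the reactant and the product, each at its lowest located minimum; free energies are for ideal gases at 298.15 K, each species at 1 atm. In electronic energy the reaction energy is 14.0 kcal/mol, in free energy 12.3 kcal/mol: this step's correction comes to -1.7 kcal/mol. By itself the entropy term is -1.5 kcal/mol: no molecule is gained or lost, so little free motion is traded for vibration or back; the remaining -0.2 kcal/mol of the correction comes from zero-point energy and thermal enthalpy. Whatever the class, over 14,077 computed steps in which one molecule becomes another, the largest with 26 non-hydrogen atoms, the median of the corrections is 0.0 kcal/mol and four in five fall between -1.7 kcal/mol and +2.8 kcal/mol; for any such step of a class not counted here the electronic reaction energy stands as the estimate; margin 2.8 kcal/mol. -2.8 kcal/mol is the median correction of 290 counted steps of this one class; four in five of them lie from -3.5 kcal/mol to -2.0 kcal/mol; the step told here stands over that range. The finer rule puts the reaction energy in free energy of a further step of the class at its electronic reaction energy less 2.8 kcal/mol, margin 0.8 kcal/mol, as far as that range reaches from the median; neither margin says how accurate a reaction energy is at this level: each measures the spread of the correction. Worked on this step, the rule by the count of molecules keeps 14.0 kcal/mol; computed: 12.3 kcal/mol; 1.7 kcal/mol apart, inside the count's margin of 2.8 kcal/mol. Worked with the class's median, 14.0 kcal/mol less 2.8 kcal/mol comes to 11.2 kcal/mol, 1.1 kcal/mol from the computed 12.3 kcal/mol, outside the class's margin of 0.8 kcal/mol; on this step the class's rule is the closer of the two.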